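The forecaster in this case could see the structures of the two molecules and the bonds that change, along with the level of theory and the medium; it could see no number of the calculation. The step as drawn is `Br[C:3]([CH:8]=[CH2:2])=[CH2:4].Clc1ccccc1[CH:7]=[O:9]>>Clc1ccccc1[C@@H:7]1[CH2:2][CH:8]=[C:3](Br)[CH2:4][O:9]1`. As drawn, from left to right, this step is a hetero-Diels-Alder reaction of a diene with a heterodienophile. Partner A is `[CH2:2]=[CH:8][C:3](=[CH2:4])Br`, which bears C2, C3, C4 and C8, and partner B is `[O:9]=[CH:7]c1ccccc1Cl`, which bears C7 and O9.

Two bonds form: C2-C7 joins a methylene end of partner A to the aldehyde carbon of partner B, and C4-O9 joins the other methylene end to the aldehyde oxygen. The product holds a six-membered ring of C2, C8, C3, C4, O9 and C7. In that ring C8-C3 rises to a double bond, while C2-C8, C3-C4 and C7-O9 each drop to a single bond. The bromine stays on C3, and C7 keeps the chlorophenyl ring. What the structures leave open is how high the climb is, how long the two new bonds are at the saddle point and where on the path that point lies.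

The forecaster reasoned that an uncatalysed carbonyl partner should be sluggish without any acid assistance. The forecaster guessed a figure for the barrier on those grounds. The forecaster reasoned that C7 would be the electrophilic end of the carbonyl group and C2 the nucleophilic terminus, but was probably mistaken about C2, as the weakly π-donating bromine on C3 should make C4 the more nucleophilic end. It expected C2-C7 to be the shorter of the two new bonds at the saddle point. The oxygen would be the poorer acceptor and a harder atom, so C4-O9 should stay long. The forecaster pictured one bond fairly well formed and the other loose. Such a geometry would place the transition state roughly midway along the path.

Turning to the energies, here the level is ωB97M-V/def2-TZVP//B3LYP-D3(BJ)/def2-SVP in the gas phase, energies are told in electronic energy and a barrier is measured from the separated molecules, save where something else is named. The transition state computed for this step is the exo one; the endo one lies lower in energy. Over the step as a whole, the calculation gives a -27.6 kcal/mol reaction energy between the separate, relaxed molecules of the two sides, in electronic energy at ωB97M-V/def2-TZVP//B3LYP-D3(BJ)/def2-SVP in the gas phase. The climb can be divided between the two partners. The 27.2 kcal/mol of electronic energy to distort partner A, the 11.3 kcal/mol of electronic energy to distort partner B and the electronic interaction energy of -17.9 kcal/mol between them add up to the barrier of 20.6 kcal/mol in electronic energy above the separated molecules at B3LYP-D3(BJ)/def2-SVP in the gas phase. The calculation arrives at a barrier that comes to 26.2 kcal/mol above the separated molecules, in electronic energy at ωB97M-V/def2-TZVP//B3LYP-D3(BJ)/def2-SVP in the gas phase. The blind forecast of 27.0 kcal/mol for the barrier in electronic energy above the separated molecules at ωB97M-V/def2-TZVP//B3LYP-D3(BJ)/def2-SVP in the gas phase was 0.8 kcal/mol too high, which counts as a hit.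

Now the geometry of the saddle point. The optimised structure has a C2-C7 distance of 2.15 Å at the transition state. The forecast of 2.05 Å for C2-C7 was 0.10 Å too short, which counts as a hit. The path ends with a C2-C7 distance of 1.54 Å at the product end of the path. The oxygen side of the ring shows a C4-O9 distance of 1.92 Å at the transition state. The forecast of 2.30 Å for C4-O9 was 0.38 Å too long. The guess that C2-C7 would be the shorter new bond at the saddle point did not hold: the shorter one is C4-O9. Its final value is a C4-O9 distance of 1.41 Å at the product end of the path.

For the look of the transition state, charges are IAO charges and bond orders are Wiberg bond orders in the IAO basis, at B3LYP-D3(BJ)/def2-SVP. The two forming bonds show C2-C7 with a bond order of 0.41 at the transition state and C4-O9 with a bond order of 0.43. Within partner A the calculation has C8-C3 with a bond order of 1.41, C2-C8 with a bond order of 1.44 and C3-C4 with a bond order of 1.40. Partner B has C7-O9 with a bond order of 1.41. C2-C7 stands at 42% of its change in bond order, and C4-O9 stands at 44% of its change in bond order. C4-O9 and C2-C7 are about equally far along at the transition state. Along the path the bonds change in one stage. On average the two forming bonds stand at 43% of their change in bond order at the transition state. The blind forecast that the transition state would be central holds: this is a central transition state.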